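I start with what is drawn. The reactant is `C/C=C/N=O`, with labels `C/[CH:2]=[CH:1]/[N:6]=[O:3]`. C2 carries a methyl group and a hydrogen. C2 is doubly bonded to C1. C1 carries a hydrogen and is singly bonded to N6. N6 is doubly bonded to O3, and O3 has no other neighbour. That gives a chain of four atoms, with C2 at one end and O3 at the other.

The product is `CC1C=NO1`, with labels `C[CH:2]1[O:3][N:6]=[CH:1]1`. It is a ring of four atoms as drawn. The methyl group still sits on C2. I go through the bonds one at a time. C2-O3 forms. C1-C2 drops to a single bond. C1-N6 rises to a double bond. N6-O3 drops to a single bond. No bond breaks outright. I commit to this: the two chain ends join, and the double bonds shift along the chain.

What would one expect from the structures alone? The forecaster pictured an electrocyclic closure of the four-atom chain. It reasoned that the chain would have to twist out of conjugation as the ends meet. It expected one continuous event with a single transition state. The forecaster judged the open chain to be the more stable partner, so it expected the transition state to sit toward the product side. The forecaster thought the small ring with its nitrogen-oxygen single bond should keep the barrier high. It reasoned that the polar nitrogen-oxygen bond might ease the closure somewhat. The forecaster assumed that the methyl group would change the cost only slightly.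

Now I walk the path. I need conventions before any value. For the energies, the level is B3LYP-D3(BJ)/def2-SVP in the gas phase and the energies are given in electronic energy, unless something else is named; a barrier is counted from the minimum at the reactant end of the path. For the bonding measures, charges are IAO charges and bond orders are Wiberg bond orders in the IAO basis.

I watch the distance between the two chain ends, near the start of the stretch. There, at 7% of the stretch of the path in which the bonds change the electronic energy at B3LYP-D3(BJ)/def2-SVP in the gas phase is 21.8 kcal/mol above the minimum at the reactant end of the path, with C2-O3 at 2.29 Å (bond order 0.18).

Next question: where is the top? In the calculation, the transition state lies at 44% of the stretch of the path in which the bonds change. On that position, the blind forecast that the transition state would be late does not hold: judged by how far the bond changes have come, the transition state is central.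

How high is the top? The climb comes out as a 31.6 kcal/mol barrier in electronic energy above the minimum at the reactant end of the path at B3LYP-D3(BJ)/def2-SVP in the gas phase. A second level on the same geometry gives a 32.1 kcal/mol barrier in electronic energy above the minimum at the reactant end of the path at ωB97M-V/def2-TZVP//B3LYP-D3(BJ)/def2-SVP in the gas phase. The blind forecast of 33.0 kcal/mol for the barrier in electronic energy above the minimum at the reactant end of the path at B3LYP-D3(BJ)/def2-SVP in the gas phase lies 1.4 kcal/mol over the calculated value and counts as a hit.

I keep my eye on the same two atoms and step just past the top. On the product side of it, at 50% of the stretch of the path in which the bonds change the electronic energy at B3LYP-D3(BJ)/def2-SVP in the gas phase is 31.3 kcal/mol above the minimum at the reactant end of the path, with C2-O3 at 2.00 Å (bond order 0.60).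

One question remains, the number of stages. As for the shape of the path, the blind forecast that the path would run in one stage holds: the path has a single stage.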